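Read the groups off the structures in `C1CC[CH:5]=[N+:4]([O-:1])C1.FC(F)(F)[N:8]=[CH2:9]>>FC(F)(F)[N:8]1[O:1][N:4]2CCCC[C@H:5]2[CH2:9]1`. One molecule is a six-membered ring in which N4 bears O1, with a formal positive charge on N4 and a formal negative charge on O1. N4 is double-bonded to C5, a ring carbon with one hydrogen. In the other molecule the trifluoromethyl group sits on N8, and N8 is double-bonded to C9, a methylene end.

Which bonds must change to reach the drawn product? C5-C9 forms and O1-N8 forms, so a new five-membered ring closes through N8, O1, N4, C5 and C9. C5-N4 drops to a single bond, and C9-N8 drops to a single bond. The new ring shares N4 and C5 with the old six-membered ring.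

What kind of step is this?

As drawn, from left to right, this step is a 1,3-dipolar cycloaddition of a nitrone to an imine. This way round is one of two ways in which these two partners could add; calculation alone does not settle which way such partners take in an experiment.

How high is the climb, and what becomes of that height when the level of theory changes? Unless something else is named, an energy here is an electronic energy at ωB97M-V/def2-TZVP on geometries from B3LYP-D3(BJ)/def2-SVP in the gas phase and a barrier is counted from the separated molecules. At the saddle point the reacting atoms form a ring of five atoms, endo in shape. The calculation gives this step a 13.5 kcal/mol barrier above the separated molecules, in electronic energy at ωB97M-V/def2-TZVP//B3LYP-D3(BJ)/def2-SVP in the gas phase.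

What do other levels give on the very same geometries? With the saddle point and the minima on both sides kept as optimised at B3LYP-D3(BJ)/def2-SVP, the barrier in electronic energy above the separated molecules in the gas phase comes to 5.9 kcal/mol at B3LYP-D3(BJ)/def2-SVP, 6.4 kcal/mol at B3LYP-D3(BJ)/6-31G(d), 3.8 kcal/mol at PBE0-D3(BJ)/def2-SVP, 9.6 kcal/mol at PBE0-D3(BJ)/def2-TZVP and 13.5 kcal/mol at ωB97M-V/def2-TZVP.

How far does each one stand from the level of the geometries? One comparison changes the basis set alone: with B3LYP-D3(BJ)/def2-SVP as the reference, B3LYP-D3(BJ)/6-31G(d)//B3LYP-D3(BJ)/def2-SVP moves the barrier, counted from the separated molecules, by no more than 0.5 kcal/mol, in electronic energy in the gas phase: the two values count as about the same. Next comes a change of functional on the same basis set: with B3LYP-D3(BJ)/def2-SVP as the reference, PBE0-D3(BJ)/def2-SVP//B3LYP-D3(BJ)/def2-SVP gives a barrier, counted from the separated molecules, that is 2.1 kcal/mol lower, in electronic energy in the gas phase. The third comparison keeps that functional on a different basis set: with B3LYP-D3(BJ)/def2-SVP as the reference, PBE0-D3(BJ)/def2-TZVP//B3LYP-D3(BJ)/def2-SVP gives a barrier, counted from the separated molecules, that is 3.7 kcal/mol higher, in electronic energy in the gas phase.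

Where does the step lead?

The step has a 5.4 kcal/mol reaction energy between the minima at the two ends of the path, in electronic energy at B3LYP-D3(BJ)/def2-SVP in the gas phase. The step shows a 0.7 kcal/mol reaction energy between the minima at the two ends of the path, in electronic energy at ωB97M-V/def2-TZVP//B3LYP-D3(BJ)/def2-SVP in the gas phase.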